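The question set is to trace the step `O=[c:1]1[o:3][c:7](-c2cccc(F)c2)[n:8][s:6]1>>O=[C:1]=[O:3].Fc1cccc([C:7]#[N+:8][S-:6])c1` from the reactant end of its path to the product end and to state its barrier.

Two bonds have to break, C7-O3 and S6-C1, and the drawing marks no bond as forming between separate atoms. The reactant `O=[c:1]1[o:3][c:7](-c2cccc(F)c2)[n:8][s:6]1` is a five-membered ring with a carbonyl oxygen on one ring carbon and a fluorophenyl group on the other. Within that ring, C1 stands between O3 and S6, C7 stands between O3 and N8, and S6 is joined to N8. Breaking C7-O3 and S6-C1 takes C1 and O3, with the carbonyl oxygen on C1, out of the ring as `O=C=O`. The atoms C7, N8 and S6 remain as the open chain of `Fc1cccc([C:7]#[N+:8][S-:6])c1`, with a formal positive charge on N8 and a formal negative charge on S6. The fluorophenyl group stays on C7 in the drawing. As drawn, from left to right, this step is a loss of carbon dioxide from a 1,3,4-oxathiazol-2-one to a nitrile sulfide.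

The bonds are followed here by their lengths and bond orders, and by bond order is meant the Wiberg bond order in the IAO basis. In the drawn structures, C1-O3 rises to a double bond, and C7-N8 is drawn as a triple bond in the second product.

Energies are needed from here on, and the level is B3LYP-D3(BJ)/def2-SVP in the gas phase and the energies are given in electronic energy, unless something else is named; a barrier is counted from the minimum at the reactant end of the path. The atoms to watch are the two pairs that have to part, C7 with O3 and S6 with C1. 2% into the stretch of the path in which the bonds change, the electronic energy at B3LYP-D3(BJ)/def2-SVP in the gas phase stands at 5.8 kcal/mol above the minimum at the reactant end of the path; C7-O3 is 1.45 Å long (bond order 0.96), S6-C1 is 1.86 Å long (0.97).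

Now the climb. How high is the barrier? The calculation gives a barrier in electronic energy above the minimum at the reactant end of the path at B3LYP-D3(BJ)/def2-SVP in the gas phase that comes to 34.4 kcal/mol. Beside it stands a barrier in electronic energy above the minimum at the reactant end of the path at ωB97M-V/def2-TZVP//B3LYP-D3(BJ)/def2-SVP in the gas phase that comes to 42.3 kcal/mol.

Where does the transition state lie? The transition state lies at 49% of the stretch of the path in which the bonds change. How far have the bond changes come there? Judged by how far the bond changes have come at the transition state, 62% on average (under 40% early, over 60% late), the transition state is late; the per cent of the stretch says where it lies on the way, which is another measure. The path has a single stage.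

What lengths and bond orders do C7-O3 and S6-C1 have in the middle of the stretch? 50% into the stretch of the path in which the bonds change, the electronic energy at B3LYP-D3(BJ)/def2-SVP in the gas phase stands at 34.3 kcal/mol above the minimum at the reactant end of the path; C7-O3 is 2.05 Å long (bond order 0.26), S6-C1 is 2.23 Å long (0.49). The point at 50% of that stretch is not the path's end: its energy stands 25.6 kcal/mol above the minimum at the product end of the path. The step has a reaction energy in electronic energy between the minima at the two ends of the path at B3LYP-D3(BJ)/def2-SVP in the gas phase that comes to 8.7 kcal/mol. This step's reaction energy is better taken from ωB97M-V/def2-TZVP, which on the same geometries gives +17.8 kcal/mol.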